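`CC[CH:3]=[C:1]=O.Fc1cc(F)cc([CH:2]=[O:9])c1>>CC[C@H:3]1[C:1](=O)[O:9][C@@H:2]1c1cc(F)cc(F)c1`

`O=[C:1]=[CH:3]F.Fc1cc(F)cc([CH:2]=[O:9])c1>>O=[C:1]1[C@@H:3](F)[C@H:2](c2cc(F)cc(F)c2)[O:9]1`

As drawn, from left to right, either reaction is a [2+2] cycloaddition of a ketene with a carbonyl compound to a beta-lactone.

Both reactions share one aldehyde partner, a benzaldehyde whose ring carries two fluorine atoms, each meta to the ring carbon that bears the formyl group. Its formyl carbon is C2 and its carbonyl oxygen is O9. The aryl ring and its fluorine atoms stand outside the bond changes as drawn. The other partner in each reaction is a monosubstituted ketene: C1 is the central carbon, double-bonded to C3 and to a terminal oxygen, and C3 carries one hydrogen and one substituent. In both the ethyl member and the fluoro member, two bonds form, C3-C2 and C1-O9, and no bond breaks as drawn. C3-C1 drops to a single bond, and C2-O9 drops to a single bond. The terminal oxygen on C1 remains a carbonyl oxygen in the product. The one group that is changed is the substituent on C3: an ethyl group in the ethyl member, a single fluorine atom in the fluoro member. This group stands directly on a reacting atom, one that gains a bond, the new bond C3-C2. Each product holds a four-membered ring. Around that ring the atoms run C1, O9, C2, C3, with C1 as the lactone carbonyl carbon, the difluorophenyl group on C2 and the changed group on C3. Each product is drawn as one stereoisomer, with C2 and C3 as its stereocentres.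

All barriers here are electronic energies in the gas phase; gaps of 1.0 kcal/mol or less are left uncalled; either member's barrier starts from the separated molecules; the geometries come from B3LYP-D3(BJ)/def2-SVP for both levels.

The ethyl member's barrier stands at 23.3 kcal/mol and the fluoro member's at 11.8 kcal/mol at M06-2X/def2-TZVP, a gap of 11.5 kcal/mol with the fluoro member as the lower.

At ωB97M-V/def2-TZVP the calculation gives 23.0 kcal/mol for the ethyl member and 11.3 kcal/mol for the fluoro member: the fluoro member has the lower one, by 11.7 kcal/mol.

With the change of level the ethyl member's barrier moves by -0.3 kcal/mol and the fluoro member's by -0.5 kcal/mol: the gap (the fluoro member's barrier less the ethyl member's) goes from -11.5 kcal/mol to -11.7 kcal/mol and so moves by 0.2 kcal/mol.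

For the 461 pairs counted in this class, which 357 reactions make up, 1.0 kcal/mol is the median size of a barrier's move and 0.2 kcal/mol that of a gap's; eight of ten gaps move by 0.6 kcal/mol or less; counted over the 335 pairs whose gap is called at M06-2X/def2-TZVP: the same order at ωB97M-V/def2-TZVP in 322, the other order in none, too close to call in 13; the count holds this pair too.

Where a further pair of the class comes in, carry the gap over from M06-2X/def2-TZVP to ωB97M-V/def2-TZVP unchanged and allow 0.6 kcal/mol, which covers eight cases of ten; a barrier by itself moves by 1.0 kcal/mol in the median, at least twice as far as a gap (0.2 kcal/mol); these numbers are on the change of level alone, not on how true either level is.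

For this pair the gap's move is 0.2 kcal/mol: within the 0.6 kcal/mol of eight in ten; the order of the two holds, with the fluoro member the lower at M06-2X/def2-TZVP as at ωB97M-V/def2-TZVP.

How often such an estimate holds was counted on some computed cases of the class; for further cases it may hold less often.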